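Which groups stand at the reacting atoms? The step as drawn is `C=[C:6]1[O:2][C:1](=O)[C@@:9]1(C)C(F)(F)F>>C=[C:6]=[O:2].C[C:9](C(F)(F)F)=[C:1]=O`. The four-membered ring of the reactant runs through C1, O2, C6 and C9. C9 carries a methyl group and a trifluoromethyl group, C6 carries a methylene end outside the ring, and C1 carries the carbonyl oxygen of the ester group.

What has to change? As drawn, from left to right, this step is a [2+2] cycloreversion of a 4-alkylidene beta-lactone to two ketenes. The bonds C9-C6 and C1-O2 break. O2-C6 rises to a double bond in the one ketene, and C9-C1 rises to a double bond in the other.

What should this cost? The forecaster reasoned that two ring sigma bonds give way to two ketene pi bonds, which should leave the reaction clearly uphill. The trifluoromethyl and methyl groups on C9 should stabilise the product ketene and soften that cost. The forecaster argued that the barrier should lie well above the reaction energy, since neither fragment should yet have its ketene stabilisation at the saddle point.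

How high is the climb? What follows is electronic energy at ωB97M-V/def2-TZVP on geometries from B3LYP-D3(BJ)/def2-SVP in the gas phase wherever nothing else is named, with each barrier counted from the reactant at its lowest located minimum. For this saddle point the calculation arrives at a 54.6 kcal/mol barrier in electronic energy above the reactant at its lowest located minimum at ωB97M-V/def2-TZVP//B3LYP-D3(BJ)/def2-SVP in the gas phase. The blind forecast of 43.0 kcal/mol for the barrier in electronic energy above the reactant at its lowest located minimum at ωB97M-V/def2-TZVP//B3LYP-D3(BJ)/def2-SVP in the gas phase lies 11.6 kcal/mol under the calculated value.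

What does the same saddle point come to in other kinds of energy? First comes a 51.6 kcal/mol barrier in electronic energy with zero-point energy above the reactant at its lowest located minimum at ωB97M-V/def2-TZVP//B3LYP-D3(BJ)/def2-SVP in the gas phase. Thermal terms lead on to a 52.0 kcal/mol barrier in enthalpy above the reactant at its lowest located minimum at ωB97M-V/def2-TZVP//B3LYP-D3(BJ)/def2-SVP in the gas phase. The step to free energy gives a 51.0 kcal/mol barrier in free energy (harmonic, 1 atm) above the reactant at its lowest located minimum at ωB97M-V/def2-TZVP//B3LYP-D3(BJ)/def2-SVP in the gas phase. The treatment of low modes after Grimme places each vibration's entropy between that of a harmonic oscillator and that of a free rotor, the closer to the rotor the softer the vibration, while zero-point energy and enthalpy stay harmonic. With that treatment the calculation reaches a 51.2 kcal/mol barrier in free energy (low modes after Grimme, 1 atm) above the reactant at its lowest located minimum at ωB97M-V/def2-TZVP//B3LYP-D3(BJ)/def2-SVP in the gas phase. A change of standard state brings a 51.0 kcal/mol barrier in free energy (harmonic, 1 M) above the reactant at its lowest located minimum at ωB97M-V/def2-TZVP//B3LYP-D3(BJ)/def2-SVP in the gas phase. Its counterpart is a 51.2 kcal/mol barrier in free energy (low modes after Grimme, 1 M) above the reactant at its lowest located minimum at ωB97M-V/def2-TZVP//B3LYP-D3(BJ)/def2-SVP in the gas phase.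

How do other levels place the same geometries? The barrier in electronic energy above the reactant at its lowest located minimum in the gas phase, always with the saddle point and the minima on both sides as optimised at B3LYP-D3(BJ)/def2-SVP, comes to 53.2 kcal/mol at B3LYP-D3(BJ)/def2-SVP, 57.9 kcal/mol at M06-2X/6-31G(d), 57.9 kcal/mol at PBE0-D3(BJ)/def2-SVP and 54.6 kcal/mol at ωB97M-V/def2-TZVP. Two of them are now set against the geometry's own level. Set against B3LYP-D3(BJ)/def2-SVP, M06-2X/6-31G(d)//B3LYP-D3(BJ)/def2-SVP raises the barrier, counted from the reactant at its lowest located minimum, by 4.7 kcal/mol, both in electronic energy in the gas phase. Set against B3LYP-D3(BJ)/def2-SVP, PBE0-D3(BJ)/def2-SVP//B3LYP-D3(BJ)/def2-SVP raises the barrier, counted from the reactant at its lowest located minimum, by 4.7 kcal/mol, both in electronic energy in the gas phase.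

Where does the step lead? The path ends with a 24.5 kcal/mol reaction energy in electronic energy between the minima at the two ends of the path at ωB97M-V/def2-TZVP//B3LYP-D3(BJ)/def2-SVP in the gas phase. The geometry's own level has a 22.9 kcal/mol reaction energy in electronic energy between the minima at the two ends of the path at B3LYP-D3(BJ)/def2-SVP in the gas phase. The two ketenes, once apart, show a 27.7 kcal/mol reaction energy in electronic energy between the separate, relaxed molecules of the two sides at ωB97M-V/def2-TZVP//B3LYP-D3(BJ)/def2-SVP in the gas phase. The blind forecast of 17.0 kcal/mol for the reaction energy in electronic energy between the separate, relaxed molecules of the two sides at ωB97M-V/def2-TZVP//B3LYP-D3(BJ)/def2-SVP in the gas phase lies 10.7 kcal/mol under the calculated value.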